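`C/C=C\N[N@H+:1]1[C-:8]=[CH:3]1`

Three atoms hold everything that changes: N1, C8 and C3, and at the saddle point the reacting atoms form a ring of three. I start from `C/C=C\N[N@H+:1]1[C-:8]=[CH:3]1`. N1 carries a hydrogen and a positive formal charge. C8 carries the negative formal charge and is drawn with a double bond to C3. N1 is also bonded to the second nitrogen, which bears the propenyl chain. That chain sits outside the reacting atoms and is drawn alike on both sides.

Now the product, `C/C=C\N[NH:1][C:8]#[CH:3]`. N1 and C3 are no longer joined, so N1-C3 breaks. N1 keeps its hydrogen and its link to C8. Both formal charges are gone. C8 and C3 are drawn with a triple bond, and C3 ends the chain with its hydrogen. I commit to that: one bond breaks, and an open chain remains.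

What is still open? How high is the climb to the saddle point? How much does that number move when the level changes while the structures stay as they were optimised? Where does the product end of the path lie in energy?

I need a convention before any energy: the level is B3LYP-D3(BJ)/def2-SVP in the gas phase and the energies are given in electronic energy, unless something else is named; a barrier is counted from the minimum at the reactant end of the path.

The climb goes through all three levels, the geometry's own level leading: the barrier in electronic energy above the minimum at the reactant end of the path in the gas phase, always with the saddle point and the minima on both sides as optimised at B3LYP-D3(BJ)/def2-SVP, comes to 25.3 kcal/mol at B3LYP-D3(BJ)/def2-SVP, 25.0 kcal/mol at B3LYP/def2-SVP and 28.0 kcal/mol at M06-2X/def2-TZVP.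

Next I take the two levels that share a basis set and ask what the dispersion term does. The calculation gives a plain reply: at B3LYP-D3(BJ)/def2-SVP, in electronic energy, the D3(BJ) dispersion term moves the barrier, counted from the minimum at the reactant end of the path, by 0.3 kcal/mol, which counts as about the same.

Then I turn to the remaining level. Here going from B3LYP-D3(BJ)/def2-SVP to M06-2X/def2-TZVP//B3LYP-D3(BJ)/def2-SVP, in electronic energy in the gas phase, raises the barrier, counted from the minimum at the reactant end of the path, by 2.7 kcal/mol.

The product end is left. For the geometry's own level the calculation gives a -43.5 kcal/mol reaction energy in electronic energy between the minima at the two ends of the path at B3LYP-D3(BJ)/def2-SVP in the gas phase. Leaving out the dispersion term, the calculation gives a -44.2 kcal/mol reaction energy in electronic energy between the minima at the two ends of the path at B3LYP/def2-SVP//B3LYP-D3(BJ)/def2-SVP in the gas phase. For the remaining level the calculation gives a -41.8 kcal/mol reaction energy in electronic energy between the minima at the two ends of the path at M06-2X/def2-TZVP//B3LYP-D3(BJ)/def2-SVP in the gas phase.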